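`O=[C:5]1[CH2:1]/[C:7](=C\OC(F)(F)F)[O:2]1`

A ring carbonyl group at C5, a methylene group at C1 and, at C7, an exocyclic double bond to a carbon bearing a trifluoromethoxy group are the features at the reacting atoms of `O=[C:5]1[CH2:1]/[C:7](=C\OC(F)(F)F)[O:2]1>>O=[C:5]=[O:2].FC(F)(F)OC=[C:7]=[CH2:1]`. The step drawn here, read from left to right, is a loss of carbon dioxide from a 4-alkylidene beta-lactone to an allene. The reactant `O=[C:5]1[CH2:1]/[C:7](=C\OC(F)(F)F)[O:2]1` is one molecule with one four-membered ring, made up of three carbons and one oxygen. Neither C5 nor C7 carries a hydrogen, and C1 carries two. The oxygen of the trifluoromethoxy group stands two bonds from C7. The product side holds two molecules. One is carbon dioxide, `O=[C:5]=[O:2]`, built from C5, its carbonyl oxygen and the ring oxygen O2. The other is `[CH2:1]=[C:7]=COC(F)(F)F`, an allene in which C7 carries both double bonds, with a methylene end at C1 and a methine end bearing the trifluoromethoxy group. Two bonds of the ring break: C1-C5 and O2-C7. No pair of atoms that stood apart in the reactant is joined on the product side. C1-C7 rises to a double bond, which gives the allene its second double bond at C7. C5-O2 also rises to a double bond, which gives carbon dioxide its second carbon-oxygen double bond. Throughout this class one molecule becomes two; the level is B3LYP-D3(BJ)/def2-SVP in the gas phase, for geometries and harmonic frequencies too; each reaction energy is the difference between the separate, relaxed molecules of the two sides: what the product side has, less what the reactant side has. For this step the calculation gives a reaction energy of 0.6 kcal/mol in electronic energy and of -2.5 kcal/mol with zero-point energy: its correction is -3.1 kcal/mol. Splitting one molecule into two turns some vibrations into free motion; each vibration holds zero-point energy even at absolute zero, and the product side carries less of that energy. For the 8,144 computed steps of whatever class in which one molecule becomes two, the largest with 24 non-hydrogen atoms, the median correction is -3.8 kcal/mol, four in five from -5.0 kcal/mol to -2.4 kcal/mol; without a class to go by, the estimate is the electronic reaction energy less 3.8 kcal/mol, give or take 1.4 kcal/mol. The 60 steps counted for this class have their median correction at -3.1 kcal/mol, and four in five of the corrections lie between -3.3 kcal/mol and -2.9 kcal/mol; this step lies inside that range. With the class known, take 3.1 kcal/mol off a further step's electronic reaction energy to get the one with zero-point energy, with a margin of 0.2 kcal/mol, that range's farthest reach from its median; both margins are on the correction between the two kinds of energy, neither on the level's own error. On this step, by the count of molecules alone, 0.6 kcal/mol less 3.8 kcal/mol gives -3.2 kcal/mol, 0.7 kcal/mol from the computed -2.5 kcal/mol: inside the count's margin of 1.4 kcal/mol. The class's rule on this step: 0.6 kcal/mol less 3.1 kcal/mol gives -2.5 kcal/mol, which is the computed value to the tenth; of the two the class's rule lands nearer.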